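Of the four computed ways in which `[CH2:6]=[CH:5][C:7](=[O:8])c1ccco1` can add across the double bond of `[CH:4]1=[CH:1]OCC1`, which has the lowest barrier, and what goes with it?

What do the two partners bring? The open-chain partner carries a furan ring on the carbonyl carbon C7. C7 holds the oxygen O8 and the alkene carbon C5, and C5 ends in the methylene carbon C6. The chain C6, C5, C7, O8 thus has two reactive ends, C6 and O8. The other partner is a five-membered ring with one oxygen in it. Its double bond joins C1, the carbon bonded to that ring oxygen, to C4.

What must happen in every path? A six-membered ring closes from these six atoms. Two bonds form, one from C6 and one from O8. C5-C7 rises to a double bond, and C6-C5, C7-O8 and C4-C1 each drops to a single bond.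

Where, then, do the paths part? On path 1 and path 2, C6-C4 forms and O8-C1 forms, and C1 ends up bonded to two oxygens, as in `[CH:5]1=[C:7](c2ccco2)[O:8][C@H:1]2OCC[C@H:4]2[CH2:6]1`. On path 3 and path 4, C6-C1 forms and O8-C4 forms, and C1 and C4 each end up bonded to one oxygen, as in `C1=C(c2ccco2)O[C@H]2CCO[C@H]2C1`. The labelled reactions are `c1coc([C:7]([CH:5]=[CH2:6])=[O:8])c1.C1C[CH:4]=[CH:1]O1>>c1coc([C:7]2=[CH:5][CH2:6][C@@H:4]3CCO[C@@H:1]3[O:8]2)c1` for path 1 and `c1coc([C:7]([CH:5]=[CH2:6])=[O:8])c1.C1C[CH:4]=[CH:1]O1>>c1coc([C:7]2=[CH:5][CH2:6][C@@H:1]3OCC[C@@H:4]3[O:8]2)c1` for path 4. Each pair splits again by name: path 1 and path 3 are endo, path 2 and path 4 are exo. How far have the two new bonds come at each transition state, and how high is each barrier?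

Throughout, by bond order is meant the Wiberg bond order in the IAO basis, at B3LYP-D3(BJ)/def2-SVP. Start with path 1, whose transition state is endo, with six reacting atoms in its ring. The optimised structure has lengths of 1.98 Å for C6-C4 and 2.38 Å for O8-C1 at the transition state of path 1. In bond order, C6-C4 stands at 50% of its change in bond order, and O8-C1 stands at 19% of its change in bond order.

What does path 4 look like, the exo path that takes C6 to C1 and O8 to C4? Its transition state shows lengths of 2.08 Å for C6-C1 and 2.08 Å for O8-C4 at the transition state of path 4. In bond order, C6-C1 stands at 44% of its change in bond order, and O8-C4 stands at 35% of its change in bond order.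

And path 3, the endo path on the same atoms? Its transition state has lengths of 2.05 Å for C6-C1 and 2.13 Å for O8-C4 at the transition state of path 3. In bond order, C6-C1 stands at 45% of its change in bond order, and O8-C4 stands at 33% of its change in bond order.

Path 2 remains, the exo path that joins C6 to C4 and O8 to C1. Its optimised transition state has lengths of 2.04 Å for C6-C4 and 2.32 Å for O8-C1 at the transition state of path 2. In bond order, C6-C4 stands at 47% of its change in bond order, and O8-C1 stands at 21% of its change in bond order.

How high is each barrier? The level is ωB97M-V/def2-TZVP//B3LYP-D3(BJ)/def2-SVP in the gas phase and the energies are given in electronic energy, unless something else is named; a barrier is counted from the separated molecules. In rising order of the barrier in electronic energy above the separated molecules at ωB97M-V/def2-TZVP//B3LYP-D3(BJ)/def2-SVP in the gas phase: path 1, 16.7 kcal/mol; path 2, 18.3 kcal/mol; path 4, 24.9 kcal/mol, and path 3, 25.4 kcal/mol, about the same. The four paths span a range of 8.7 kcal/mol between the lowest and the highest value of the barrier in electronic energy above the separated molecules at ωB97M-V/def2-TZVP//B3LYP-D3(BJ)/def2-SVP in the gas phase in the series.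

What separates the two ways of joining the atoms? Across the fork, the barrier in electronic energy above the separated molecules at ωB97M-V/def2-TZVP//B3LYP-D3(BJ)/def2-SVP in the gas phase of path 1 lies 8.2 kcal/mol below that of path 4. For the two endo paths, the barrier in electronic energy above the separated molecules at ωB97M-V/def2-TZVP//B3LYP-D3(BJ)/def2-SVP in the gas phase of path 3 lies 8.7 kcal/mol above that of path 1.

And between the two paths that share C6-C4 and O8-C1? The barrier in electronic energy above the separated molecules at ωB97M-V/def2-TZVP//B3LYP-D3(BJ)/def2-SVP in the gas phase of path 2 lies 1.6 kcal/mol above that of path 1. Within that pair, path 1 is favoured over path 2, of the paths computed.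

How do the two new bonds stand to each other at these two transition states? In the calculation, at the transition state of path 1, C6-C4 is further along than O8-C1, and at the transition state of path 2, O8-C1 is less advanced than C6-C4. And where on the way from the reactants do the saddle points lie? The transition state is early in all four paths.

Now the products. In rising order of the reaction energy in electronic energy between the separate, relaxed molecules of the two sides at ωB97M-V/def2-TZVP//B3LYP-D3(BJ)/def2-SVP in the gas phase: path 1, -34.2 kcal/mol; path 2, -31.4 kcal/mol; path 3, -29.6 kcal/mol, and path 4, -29.6 kcal/mol, about the same.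

Does the reaction energy go along with the barrier here?

Among the four paths, in every pair that differs in both, the lower barrier in electronic energy above the separated molecules at ωB97M-V/def2-TZVP//B3LYP-D3(BJ)/def2-SVP in the gas phase goes with the lower reaction energy between the separate, relaxed molecules of the two sides.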